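Charge was what the forecaster thought of on seeing the two structures. They stand in this reaction: `c1cc2c(C3CCCCC3)c3n(C[C@@H](COc4ccccc-34)N(C)C(=O)C[N:5](C)C)c2cc1C(=O)O.C[CH2:4][Br:3]>>O=C(c1cc2n3C[C@@H](COc4c(cccc4)-c3c(C3CCCCC3)c2cc1)N(C(C[N+:5]([CH2:4]C)(C)C)=O)C)O.[Br-:3]`. It reasoned that two neutral partners would create a cation and a bromide anion here. It judged that this charge separation would be poorly rewarded. The transition state should therefore be high in energy and late.

What should the barrier be? The forecaster expected the neighbouring amide carbonyl to make the lone pair on N5 somewhat less nucleophilic than in a simple tertiary amine. It expected the methyl group on C4 to hinder the backside approach. It reasoned that the polarizable substrate and the amide dipole could offset part of this by stabilizing the developing ion pair. It assumed that bringing two separate molecules together at standard pressure would add a further cost in free energy.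

How long should the two bonds be at the transition state? The forecaster expected the late character to stretch C4-Br3 beyond its normal length. It expected N5-C4 to be fairly advanced but clearly longer than a finished ammonium bond.

The drawing itself fixes what changes: N5-C4 forms and C4-Br3 breaks. In the product N5 bears a positive charge and four bonds to carbon, and Br3 stands alone as bromide.

In kind, the step is an SN2 attack on an alkyl halide by a tertiary amine.

The neural network potential OrbMol v2 supplied the energies and geometries. Gas-phase free energy (1 atm, 298 K, Grimme's treatment of low modes) is meant, measured from the isolated molecules, unless said otherwise.

How high is the barrier? The calculation arrives at a barrier that comes to 30.6 kcal/mol. The blind guess of 34.0 kcal/mol for the barrier lies 3.4 kcal/mol over the calculated value. The path was followed from one initial conformer.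

How far have the two bonds come? GFN2-xTB gave both the charges and the Wiberg bond orders. The optimised saddle point shows an N5-C4 bond order of 0.31 in the transition structure and a C4-Br3 bond order of 0.54.

And the two partners in that same picture? The substrate has given up charge at the saddle point, and the bromoethane has taken up charge at the saddle point.

Now the breaking bond. The computed structures give C4-Br3 measuring 1.96 Å at the path's start and C4-Br3 at 2.51 Å at the saddle point. The forecast of 2.52 Å for C4-Br3 is 0.01 Å longer than the calculated value.

The forming bond remains. Its two computed pictures are N5-C4 at 1.53 Å at the product end of the path and N5-C4 at 2.09 Å in the transition state. The guess of 2.05 Å for N5-C4 is 0.04 Å shorter than the calculated value. The potential was built to copy ωB97M-V in def2-TZVPD.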